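In `C[C@@](CS(=O)(=O)c1ccc(F)cc1)(c1nc(-c2ccccc2)no1)[OH:4].CC(C)[C:6](=O)[n+:2]1ccc(N2CCCC2)cc1.CC(=O)[O-:8]>>CC(C)[C:6](=O)[O:4][C@](C)(CS(=O)(=O)c1ccc(F)cc1)c1nc(-c2ccccc2)no1.CC(=O)[OH:8].c1c[n:2]ccc1N1CCCC1`, where does H4 stand at the saddle point: on O4 or on O8? The step is an acyl transfer from an acyl pyridinium ion to an alcohol, with a carboxylate taking the proton. The isobutyryl pyrrolidinopyridinium holds C6 as a carbonyl carbon bonded to N2, the ring nitrogen that bears the formal positive charge. An isopropyl group is the other substituent on C6, and a pyrrolidine ring stands on the pyridine ring at the position para to N2. In the substrate, O4 is a hydroxyl oxygen on a carbon that also carries a methyl group, a methylene bearing a sulfonyl group with a fluorophenyl ring, and a five-membered ring. That five-membered ring holds two nitrogens and one oxygen and carries a phenyl group. The acetate bears its formal negative charge on O8. The drawing names the changes: O4-C6 forms and H4-O8 forms, while C6-N2 breaks and O4-H4 breaks. The products are the isobutyrate ester of the substrate, acetic acid and the neutral pyrrolidinopyridine.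

How long are these bonds at the saddle point, and how much bonding does each one carry there? The reactants show O4-H4 measuring 1.02 Å at the path's start and a C6-N2 distance of 1.46 Å at the reactant end. The transition state has lengths of 1.94 Å for O4-C6 and 1.03 Å for H4-O8 and 1.53 Å for C6-N2 and 1.57 Å for O4-H4. The products show O4-C6 measuring 1.36 Å at the product end and an H4-O8 distance of 0.99 Å in the path's last minimum. How much bonding does H4 share with each oxygen, and how much does C6 share with O4 and N2? On the bond orders, the bond orders are Wiberg's, computed with GFN2-xTB. Around H4, the transition state has an H4-O8 bond order of 0.71 at the saddle and an O4-H4 bond order of 0.12. Around C6, it has an O4-C6 bond order of 0.36 and a C6-N2 bond order of 0.82.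

What is the barrier, and what energy separates the two sides? For the energies, the scale is gas-phase electronic energy, from the starting minimum; at the start of the path the molecules lie together as one complex. Both energies and geometries were taken from a neural network potential, OrbMol v2. The potential was built to copy ωB97M-V with def2-TZVPD. A small network taught on like steps at the potential's target DFT level corrected each electronic energy. This step has a barrier that comes to 12.1 kcal/mol. It closes with an energy change of -15.5 kcal/mol between the path's two minima, the products lying together as one complex. Only one starting conformer and arrangement of the partners was followed. Electronic energies hold no zero-point energy, while a hydrogen moves in this step. The drawing leaves out a hydrogen bond from the former H4 to a ring nitrogen (three bonds from O4), present at the end. The path ends with the pyridine off the carbon, and a shallow adduct in between cannot be ruled out at the reference level.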